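The bonds to make and break stand in `CC(C)(C1OCCO1)[C:7]#[CH:8].C[S:9][OH:3]>>CC(C)(C1OCCO1)[C:7](=[CH2:8])[S@:9](C)=[O:3]`: C8-H3 forms, C7-S9 forms, and O3-H3 breaks. Two molecules go in and one comes out. C8 is the end carbon of the alkyne, and C7 is the inner one, attached to the carbon that carries two methyl groups and the ring with two oxygens. On the other side, S9 holds a methyl group and O3, and O3 holds H3. In the drawn product, the former H3 sits on C8, S9 sits on C7, and O3 stays on S9. The step drawn here, read from left to right, is a syn addition of a sulfenic acid to an alkyne over five centres, giving the vinyl sulfoxide.

How high is the pass between these two sides? And which figure deserves the name of barrier, given that one saddle point can be quoted in several ways? A chemist weighing this addition wants one number, and several are on offer. One convention comes ahead of them all: energies are given in electronic energy at ωB97M-V/def2-TZVP//B3LYP-D3(BJ)/def2-SVP in the gas phase and a barrier is counted from the separated molecules, unless something else is named.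

The ladder starts on its bottom rung, where the calculation has a barrier of 12.8 kcal/mol at ωB97M-V/def2-TZVP//B3LYP-D3(BJ)/def2-SVP in the gas phase, in electronic energy, above the separated molecules. The next rung carries a barrier of 11.7 kcal/mol at ωB97M-V/def2-TZVP//B3LYP-D3(BJ)/def2-SVP in the gas phase, in electronic energy with zero-point energy, above the separated molecules. Then comes a barrier of 10.8 kcal/mol at ωB97M-V/def2-TZVP//B3LYP-D3(BJ)/def2-SVP in the gas phase, in enthalpy, above the separated molecules.

The quantity that enters a rate constant is the reversible work of taking the starting molecules up to the transition state at fixed temperature and pressure. The computed figure for it is a barrier of 24.9 kcal/mol at ωB97M-V/def2-TZVP//B3LYP-D3(BJ)/def2-SVP in the gas phase, in free energy (harmonic, 1 atm), above the separated molecules. A different treatment of the low modes brings a barrier of 25.3 kcal/mol at ωB97M-V/def2-TZVP//B3LYP-D3(BJ)/def2-SVP in the gas phase, in free energy (low modes after Grimme, 1 atm), above the separated molecules. A change of standard state brings a barrier of 23.0 kcal/mol at ωB97M-V/def2-TZVP//B3LYP-D3(BJ)/def2-SVP in the gas phase, in free energy (harmonic, 1 M), above the separated molecules. Both changes at once bring a barrier of 23.4 kcal/mol at ωB97M-V/def2-TZVP//B3LYP-D3(BJ)/def2-SVP in the gas phase, in free energy (low modes after Grimme, 1 M), above the separated molecules.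

All of these figures start with the two molecules apart. The partners can also meet in a complex, and that minimum at the reactant end of the path is a second place to start. What is the height from there? The path shows a barrier of 22.2 kcal/mol at ωB97M-V/def2-TZVP//B3LYP-D3(BJ)/def2-SVP in the gas phase, in electronic energy, above the complex of the two partners. The free-energy figure from the same place is a barrier of 22.0 kcal/mol at ωB97M-V/def2-TZVP//B3LYP-D3(BJ)/def2-SVP in the gas phase, in free energy (harmonic, 1 atm), above the complex of the two partners.

How far apart do the two starting points lie? Counted from the complex of the two partners the barrier in electronic energy at B3LYP-D3(BJ)/def2-SVP in the gas phase is 13.6 kcal/mol higher than counted from the separated molecules. One caution: in a basis of this size each partner borrows the other's basis functions once the two are close, which lowers the complex and the transition state by a few kcal/mol against the separated molecules (basis-set superposition).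

Where does the step lead? It ends in the vinyl sulfoxide `C=C([S@](C)=O)C(C)(C)C1OCCO1`. The path has a reaction energy of -13.7 kcal/mol at B3LYP-D3(BJ)/def2-SVP in the gas phase, in electronic energy, between the minima at the two ends of the path. The step shows a reaction energy of -20.1 kcal/mol at ωB97M-V/def2-TZVP//B3LYP-D3(BJ)/def2-SVP in the gas phase, in electronic energy, between the minima at the two ends of the path.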